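Question: for the ring opening `C1O[CH2:8][CH2:1][CH2:6][CH:2]=[CH:3]1>>C(O[CH:8]=[CH2:1])[CH2:3][CH:2]=[CH2:6]`, what did a blind forecast say about the barrier, the changing bonds and the transition state, and what does the calculation give?

The forecaster could see the two drawn structures, the list of bonds that change, the method and the medium. It could see no energy, no length and no bond order from the calculation. The reactant `[CH:2]1=[CH:3]CO[CH2:8][CH2:1][CH2:6]1` is a ring of seven atoms with one oxygen and one double bond; the product `[CH2:6]=[CH:2][CH2:3]CO[CH:8]=[CH2:1]` is an open chain. Between the two drawings C1-C6 breaks, C8-H8 breaks and C3-H8 forms. C1-C8 rises to a double bond, C2-C6 rises to a double bond, and C3-C2 drops to a single bond. The six reacting atoms make up a ring at the transition state, and the product side is one molecule.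

The forecaster reasoned that a strong carbon-carbon single bond has to be given up, so that the barrier should be that of a thermal pericyclic fragmentation. It thought that the oxygen next to C8 would feed its lone pair into the new double bond, and it reasoned that this should make the hydrogen cheaper to loosen than in a plain hydrocarbon. It expected the ring to hold the hydrogen and the alkene roughly in place for the transfer. For the geometry, the forecaster pictured C1-C6 as stretched but still interacting. It expected the hydrogen to sit roughly between C8 and C3. The forecaster judged that the even, six-centre character of the step would keep the transition state central.

Bond orders (Wiberg, IAO basis) and IAO charges are ours, at B3LYP-D3(BJ)/def2-SVP on the geometries of the data set of Grambow, Pattanaik and Green, as is any energy named at that level. The saddle point and the energies at B97-D3/def2-mSVP are that set's own: enthalpies in the gas phase, each side as the set optimised it. The set checked that the motion of the imaginary mode fits the bonds that change, and it reports no path followed down from the saddle point.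

At the saddle point the calculation gives C3-H8 at 1.33 Å and C8-H8 at 1.40 Å and C1-C6 at 2.26 Å at the transition state. For reference, the breaking bonds have C8-H8 at 1.11 Å in the reactant and C1-C6 at 1.54 Å, and the new bond has C3-H8 at 1.10 Å in the product. On how the two bonds to hydrogen compare: C8-H8 at the transition state, 1.40 Å, is longer than C3-H8, 1.33 Å. In bond order, C3-H8 stands at 53% of its change in bond order at the transition state, C8-H8 stands at 57% of its change in bond order, and C1-C6 stands at 60% of its change in bond order. The calculation also gives a synchronicity of 0.97 at the transition state and a single imaginary frequency of 1058i cm-1. The hydrogen carries 0.10 e on H8 in the reactant and 0.14 e on H8 at the transition state.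

For the energies the calculation gives a barrier above the reactant that comes to 54.0 kcal/mol. The two sides differ by a 13.1 kcal/mol reaction energy. The way back has a 40.9 kcal/mol reverse barrier above the product.

Now the verdicts, item by item. On the new bond to hydrogen: the blind forecast of 1.45 Å for C3-H8 at the transition state came out 0.12 Å too long, which counts as a hit. On the breaking carbon-carbon bond: the forecast of 2.15 Å for C1-C6 came out 0.11 Å too short, which counts as a hit. On the position of the saddle point: the blind forecast that the transition state would be central holds: the saddle point is central. On the energy: the blind forecast of 48.0 kcal/mol for the barrier came out 6.0 kcal/mol too low.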